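Two bonds have to be made in `C[N-:3][N+:5]#[C:6]C(F)(F)F.C[C:4](C=O)=[CH2:2]>>C[N:3]1[N:5]=[C:6](C(F)(F)F)[C@@:4](C)(C=O)[CH2:2]1`: C6-C4 and N3-C2. No bond breaks as drawn, yet C4-C2 drops to a single bond, and C6-N5, drawn triple on the left, is drawn double on the right. The step drawn here, read from left to right, is a 1,3-dipolar cycloaddition of a nitrile imine to an alkene. As drawn, N3 carries the negative charge and N5 the positive one, C6 bears the trifluoromethyl group, and C4 bears a methyl group and the carbonyl group. N3, N5, C6, C4 and C2 end up in a ring of five atoms. In the transition state, the aldehyde carbonyl group is s-cis to the reacting C4-C2 double bond.

So we stand at the board and ask: which number do we write down as the barrier? What happens to it as we move from one kind of energy to the next? And where do we start the count?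

We need a convention to begin with: what follows is electronic energy at ωB97M-V/def2-TZVP on geometries from B3LYP-D3(BJ)/def2-SVP in the gas phase wherever nothing else is named, with each barrier counted from the separated molecules. The climb to the saddle point comes out as a barrier in electronic energy above the separated molecules at ωB97M-V/def2-TZVP//B3LYP-D3(BJ)/def2-SVP in the gas phase that comes to 6.8 kcal/mol.

Now we go through the kinds of energy in turn. Next on the board goes a barrier in electronic energy with zero-point energy above the separated molecules at ωB97M-V/def2-TZVP//B3LYP-D3(BJ)/def2-SVP in the gas phase that comes to 7.8 kcal/mol. For the enthalpy we write a barrier in enthalpy above the separated molecules at ωB97M-V/def2-TZVP//B3LYP-D3(BJ)/def2-SVP in the gas phase that comes to 7.4 kcal/mol.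

What comes next is the quantity of activation that enters the rate constant, the work needed to bring the molecules to the saddle point at a given temperature, with entropy counted in. The harmonic treatment of the vibrations gives a barrier in free energy (harmonic, 1 atm) above the separated molecules at ωB97M-V/def2-TZVP//B3LYP-D3(BJ)/def2-SVP in the gas phase that comes to 21.7 kcal/mol. Handling the low modes differently, we write a barrier in free energy (low modes after Grimme, 1 atm) above the separated molecules at ωB97M-V/def2-TZVP//B3LYP-D3(BJ)/def2-SVP in the gas phase that comes to 21.8 kcal/mol.

Then we change the standard state. The harmonic treatment now gives a barrier in free energy (harmonic, 1 M) above the separated molecules at ωB97M-V/def2-TZVP//B3LYP-D3(BJ)/def2-SVP in the gas phase that comes to 19.8 kcal/mol. Beside it goes a barrier in free energy (low modes after Grimme, 1 M) above the separated molecules at ωB97M-V/def2-TZVP//B3LYP-D3(BJ)/def2-SVP in the gas phase that comes to 19.9 kcal/mol.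

Now the zero of the count: the two partners offer us a second place to start. From there we get a barrier in electronic energy above the complex of the two partners at ωB97M-V/def2-TZVP//B3LYP-D3(BJ)/def2-SVP in the gas phase that comes to 10.3 kcal/mol. Beside it we put a barrier in free energy (low modes after Grimme, 1 atm) above the complex of the two partners at ωB97M-V/def2-TZVP//B3LYP-D3(BJ)/def2-SVP in the gas phase that comes to 12.3 kcal/mol.

How far apart do the two zeros lie? Counted from the complex of the two partners the barrier in electronic energy at B3LYP-D3(BJ)/def2-SVP in the gas phase is 5.6 kcal/mol higher than counted from the separated molecules. The depth of the complex is no sharp number here: in a double-zeta basis close partners borrow each other's basis functions, and that lowers both the complex and the transition state by a few kcal/mol against the separated molecules.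

Where does the step lead? The ring closes with a reaction energy of -59.3 kcal/mol in electronic energy between the minima at the two ends of the path at B3LYP-D3(BJ)/def2-SVP in the gas phase. The step ends with a reaction energy of -64.6 kcal/mol in electronic energy between the minima at the two ends of the path at ωB97M-V/def2-TZVP//B3LYP-D3(BJ)/def2-SVP in the gas phase.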